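`C[N+:4]([B-:8](F)(F)[CH2:7][C:3](c1ccc(F)cc1)=[CH2:6])=[CH2:5]`

Two fluorine atoms sit on boron B8, a methyl group on nitrogen N4, and a para-fluorophenyl group on carbon C3, the inner carbon of the alkene: `C[N+:4]([B-:8](F)(F)[CH2:7][C:3](c1ccc(F)cc1)=[CH2:6])=[CH2:5]>>C[N:4]([B:8](F)F)[CH2:5][CH2:6][C:3](c1ccc(F)cc1)=[CH2:7]`. The step drawn here, read from left to right, is a transfer of the allyl group from boron to the imine carbon within the adduct of an allylborane with an imine, over a ring of six, giving an aminoborane. In the reactant, B8 carries a formal negative charge and has four neighbours: the two fluorine atoms, N4 and the methylene carbon C7. N4 carries the formal positive charge and bears, besides the methyl group and B8, a double bond to C5, a carbon with two hydrogens and no other substituent. C7 links B8 to C3, and C3 is double-bonded to the terminal methylene carbon C6. One chain thus runs from B8 through C7 and C3 to C6, and a second runs from B8 through N4 to C5. The new bond C6-C5 forms between the ends of these chains, and C7-B8 breaks. C3-C7 rises to a double bond, while C6-C3 and N4-C5 each drop to a single bond. The product is an open-chain molecule with no formal charges. Its boron has three neighbours, the two fluorine atoms and N4; C5 and C6 form a new two-carbon link between N4 and C3; and C7 is now the terminal methylene carbon of the alkene. Electronic energies in the gas phase, barriers from the reactant at its lowest located minimum; both levels on geometries from B3LYP-D3(BJ)/def2-SVP. The transition state computed for this step is a boat. +4.8 kcal/mol: by so much this step's barrier moves from B3LYP-D3(BJ)/def2-SVP, 11.3 kcal/mol, to ωB97M-V/def2-TZVP, 16.1 kcal/mol. In its class the 192 steps computed alike have a median move of +3.8 kcal/mol; between +2.8 kcal/mol and +4.7 kcal/mol fall eight of ten moves: this step lies over the upper end of that span. Take the barrier at B3LYP-D3(BJ)/def2-SVP of a next step computed alike and add the median of its class; the barrier at ωB97M-V/def2-TZVP should lie within 1.0 kcal/mol of that: among the steps counted the allowance covered eight of ten or more. This step's own barriers, 11.3 kcal/mol at B3LYP-D3(BJ)/def2-SVP and 16.1 kcal/mol at ωB97M-V/def2-TZVP, differ by 4.8 kcal/mol; the class's median added gives a sum of 15.1 kcal/mol, 1.0 kcal/mol away: within the allowance; that allowance is the span's longer side from the median: a step can lie beyond the end nearer the median and within the allowance. This step belongs to the 192 steps counted.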